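What did the forecaster turn to first in this reaction? `c1(SCCC)nc2c(c(N)n1)nnn2[C@H]1[C@@H:6]([C@H](O)[C@H](C1)O)O.c1ccc2c(C(=O)[N:4](C2=O)[O:7])c1>>[C@@H]1([C:6](O)[C@@H](C[C@@H]1O)n1nnc2c(nc(SCCC)nc12)N)O.c12ccccc1C(=O)[N:4](C2=O)[OH:7]`

The forecaster had the structures, the changing bonds, the method and the questions, and no number. As drawn, the step is a hydrogen atom transfer to the phthalimide N-oxyl radical.

The forecaster thought that the hydroxyl group on C6 would help. Its lone pairs should donate into the developing radical centre and weaken the carbon-hydrogen bond. What might work against that? The forecaster reasoned that the neighbouring hydroxyl group and the triazole-bearing carbon would withdraw electron density and slightly disfavour attack by an electrophilic radical. It judged that the ring would limit the planarising of C6, but that a five-membered ring should tolerate this fairly well.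

Where should the hydrogen sit at the transition state? The forecaster argued that the new oxygen-hydrogen bond would be somewhat weaker than the carbon-hydrogen bond lost. It concluded that the step should be mildly endothermic and the transition state slightly late, with H6 a little nearer to O7 than to C6.

What would set the height of the free energy barrier? The forecaster expected the zero-point loss of the stretching mode to lower the barrier. It expected the tighter transition state and the loss of soft modes to raise the free energy again.

Each of these points needs a number, and each number needs a stated origin. Behind energies and coordinates stands OrbMol v2, which is a neural network potential. The potential stands in for ωB97M-V with def2-TZVPD. A small network trained on related steps at the potential's target DFT level corrected each electronic energy. First the setting: the measure is gas-phase free energy (298 K, 1 atm, low modes after Grimme), from the complex of both partners.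

How high is the climb? The calculation finds a 16.1 kcal/mol barrier. The blind guess of 14.0 kcal/mol for the barrier lies 2.1 kcal/mol under the calculated value. The start is one located arrangement of the partners, in one conformer, which need not be the lowest.

What separates the two sides of the step? Next comes an energy change of 1.6 kcal/mol between the two end minima, with the products together as one complex.

The geometry needs its own questions. What happens at the bond between O7 and the imide nitrogen? The three pictures give N4-O7 at 1.25 Å at the reactant end, N4-O7 measuring 1.32 Å at the transition state and N4-O7 measuring 1.36 Å at the product end.

And the bond that breaks? The reactant has a C6-H6 distance of 1.09 Å at the path's reactant end, and the saddle point has C6-H6 measuring 1.30 Å in the transition state. The forecast of 1.31 Å for C6-H6 is 0.01 Å longer than the calculated value.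

That leaves the bond that forms. The product has H6-O7 measuring 0.98 Å at the path's end, and the saddle point has H6-O7 measuring 1.25 Å at the saddle point. The forecast of 1.21 Å for H6-O7 is 0.04 Å shorter than the calculated value. A hydrogen bond that is not drawn joins the former H6 to a hydroxyl oxygen (three bonds from C6) at the end. The drawing leaves out a hydrogen bond from a hydroxyl hydrogen that stays on its atom to a carbonyl oxygen (two bonds from N4), present at the start and at the end. Thermal terms stem from the uncorrected potential.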